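`C=CC[N+:5](=[CH2:8])[O-:6].FC(F)(F)C(F)(F)[CH:4]=[CH2:3]`

On the nitrone, the nitrogen N5 carries an allyl group, a double bond to the unsubstituted methylene carbon C8 and a single bond to the oxygen O6; N5 bears the formal positive charge and O6 the formal negative one. On the alkene, the terminal carbon C3 is a bare methylene end, and its neighbour C4 bears one hydrogen and a pentafluoroethyl group, whose carbon next to C4 holds two fluorines and whose terminal carbon holds three. The reaction as drawn is `C=CC[N+:5](=[CH2:8])[O-:6].FC(F)(F)C(F)(F)[CH:4]=[CH2:3]>>C=CC[N:5]1[CH2:8][CH2:3][C@@H:4](C(F)(F)C(F)(F)F)[O:6]1`. The step drawn here, read from left to right, is a 1,3-dipolar cycloaddition of a nitrone to an alkene.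

The nitrone contributes the three atoms C8, N5 and O6, and the alkene contributes the two atoms C3 and C4. Two bonds form: C8-C3 joins the methylene end of the nitrone to the methylene end of the alkene, and O6-C4 joins the oxygen to the carbon that bears the pentafluoroethyl group. C8-N5 drops to a single bond, and C3-C4 drops to a single bond. The allyl group on N5 stands apart from the bonds that change: its carbon-carbon double bond is drawn unchanged on both sides, and the pentafluoroethyl group also comes through as drawn. The calculated transition state is endo, and at the saddle point the reacting atoms form a ring of five atoms. The product holds a saturated five-membered ring, in the order N5, C8, C3, C4, O6, and carries no formal charges. C4 is now a stereocentre, drawn with one configuration, and bears the ring oxygen, one hydrogen and the pentafluoroethyl group.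

On geometries from B3LYP-D3(BJ)/def2-SVP throughout: electronic energies in the gas phase, with barriers from the separated molecules. From M06-2X/def2-TZVP to ωB97M-V/def2-TZVP this step's barrier goes from 10.8 kcal/mol to 10.1 kcal/mol: by -0.7 kcal/mol. Of its class 299 steps are computed alike: for them that move has a median of -0.7 kcal/mol, and eight of ten lie between -1.3 kcal/mol and -0.2 kcal/mol: this step lies inside that span. Add the class's median to a barrier at M06-2X/def2-TZVP: in eight of ten or more of these steps the sum lay within 0.6 kcal/mol of the barrier at ωB97M-V/def2-TZVP; on a next step of the class allow for as much. On this step itself 10.8 kcal/mol with the median added gives 10.1 kcal/mol, 0.0 kcal/mol from the 10.1 kcal/mol at ωB97M-V/def2-TZVP: within that allowance; with nothing added the two barriers lie 0.7 kcal/mol apart; this step is itself among the 299 steps counted.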